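What does it take to pull the terminal amino group off a urea carbonyl and hand it to the far alkene carbon, while the carbonyl carbon closes a three-membered ring?

The reactant is `C[C:9](N[C:1](=O)[NH2:3])=[C:2](C)C`. C9 is an alkene carbon that carries a methyl group and the urea nitrogen. C2 is its alkene partner and carries two methyl groups. The urea nitrogen ties C9 to the carbonyl carbon C1, and C1 holds the amino nitrogen N3. The product is `C[C:9]1([C:2](C)(C)[NH2:3])N[C:1]1=O`. Here C1, C9 and the ring nitrogen make a three-membered lactam, and N3 sits on C2 as an amine.

Setting the two drawings side by side gives the bookkeeping. C1-C9 forms and closes the small ring. C2-N3 forms. C1-N3 breaks. C9-C2 drops to a single bond. The four reacting atoms C1, C9, C2 and N3 make a four-membered ring at the transition state.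

Several things are open. How close are the atoms of each changing bond at the saddle point? Which of the two new bonds has come further? How much of its grip on C1 does N3 keep?

On distances, the calculation gives C1-C9 at 1.60 Å and C2-N3 at 1.98 Å and C1-N3 at 1.53 Å at the transition state.

For the shares of change a convention is needed: the bond orders are of Wiberg's kind, in the IAO basis and the charges are IAO charges, at B3LYP-D3(BJ)/def2-SVP on the data set's geometries. On the two new bonds, at the transition state, C1-C9 is further along than C2-N3. In numbers, C1-C9 has made 71% of its change in bond order at the transition state, and C2-N3 has made 45% of its change in bond order. For the bond to be given up, the calculation finds that C1-N3 has made 29% of its change in bond order. The alkene bond shows a bond order of 1.12 for C9-C2.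

Does the saddle point look like the reactant or like the product? By the calculation, on average the three forming and breaking bonds stand at 49% of their change in bond order at the transition state, and the saddle point is central.

Where does the charge sit in this four-membered ring? The calculation puts a charge of 0.45 e on C1 at the transition state and a charge of -0.44 e on N3, with a charge of 0.21 e on C2.

Now the energies, and a word on how they are counted: energies are given in electronic energy at B3LYP-D3/TZVP in the gas phase, unless something else is named, and a barrier is counted from the reactant as the data set optimised it on its own. The RGD1 data set gives the energies, at B3LYP-D3/TZVP; ours, on the set's geometries, are the bond orders and charges, at B3LYP-D3(BJ)/def2-SVP; the set assigned the saddle point to this reaction with a trained classifier, and it reports no path followed from it at a DFT level.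

How high is the climb? The calculation gives a barrier in electronic energy at B3LYP-D3/TZVP in the gas phase (above the reactant as the data set optimised it on its own) that comes to 81.4 kcal/mol.

How do the two sides compare? The calculation gives a 39.0 kcal/mol reaction energy in electronic energy at B3LYP-D3/TZVP in the gas phase (between the molecules of the two sides, each as the data set optimised it on its own).

And the way back, from the lactam to the open urea? For that the calculation gives a reverse barrier of 42.4 kcal/mol in electronic energy at B3LYP-D3/TZVP in the gas phase (above the product as the data set optimised it on its own).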